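The forecaster thought at once of a ketene meeting an aldehyde to close a four-membered lactone ring. The starting materials are drawn simply enough: partner A is `C[C:7](Cl)=[C:5]=O`, which bears C5 and C7, and partner B is `CO[C@@H](C)[CH:1]=[O:2]`, which bears C1 and O2. In partner A, C5 is the middle carbon of the cumulated system and carries the outer oxygen, while C7 is the end carbon with a methyl group and a chlorine on it. In partner B, C1 is the aldehyde carbon and O2 its oxygen, and the neighbouring carbon holds a methoxy group and a methyl group. Two new bonds are needed for the ring of `CO[C@@H](C)[C@H:1]1[O:2][C:5](=O)[C@@:7]1(C)Cl`. C7-C1 forms as the carbon-carbon bond of the ring. C5-O2 forms as the ring's carbon-oxygen bond. The four ring atoms are then C1, O2, C5 and C7.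

The forecaster reasoned that the lone pair on the aldehyde oxygen would attack the middle carbon of the ketene as the opening move. It reasoned that the carbon-oxygen contact should therefore be the tighter one at the saddle point, and that the carbon-carbon contact should still be long there. The forecaster judged that one bond would be some way made and the other would only be starting, so that the transition state should sit in the middle between reactants and product. On the energy side, the forecaster argued that chlorine should make the ketene a keener electrophile and ease the climb. It thought that the methoxy group would help the aldehyde carbon somewhat and would hurt the oxygen somewhat as a nucleophile. With no acid catalyst and no surrounding medium, the forecaster expected a climb from the loose complex of the kind usual for thermal additions of ketenes to carbonyl groups.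

Now to what the calculation gives, geometry before energy. The saddle point shows 2.11 Å for C7-C1 and 2.11 Å for C5-O2 at the transition state, and it carries a single imaginary frequency of 512i cm-1. For reference, the finished ring has a C7-C1 distance of 1.55 Å at the product end of the path and a C5-O2 distance of 1.37 Å. Distances alone do not tell how much bonding there is, and for that a convention is needed: the charges are IAO charges and the bond orders are of Wiberg's kind, in the IAO basis, at B3LYP-D3(BJ)/def2-SVP. On that footing, the bond order of C7-C1 at the transition state, 0.35, is larger than that of C5-O2, 0.22. Expressed as progress, C7-C1 has made 37% of its change in bond order at the transition state, and C5-O2 has made 21% of its change in bond order. The old multiple bonds can be read the same way: the calculation finds C7-C5 with a bond order of 1.29 and C1-O2 with a bond order of 1.46. The charge on the aldehyde oxygen is also worth a look, with -0.36 e on O2 at the reactant end of the path and -0.50 e on O2 at the transition state. As for the shape of the route, the path runs in one stage.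

The question of the height of the climb comes next, and it needs its ground rules: unless something else is named, an energy here is an electronic energy at B3LYP-D3(BJ)/def2-TZVP on geometries from B3LYP-D3(BJ)/def2-SVP in the gas phase, and a barrier is counted from the complex of the two partners. The calculation gives a barrier of 24.6 kcal/mol in electronic energy above the complex of the two partners at B3LYP-D3(BJ)/def2-TZVP//B3LYP-D3(BJ)/def2-SVP in the gas phase. Beyond the saddle point the ring closes with a reaction energy of -28.7 kcal/mol in electronic energy between the minima at the two ends of the path at B3LYP-D3(BJ)/def2-TZVP//B3LYP-D3(BJ)/def2-SVP in the gas phase. What each molecule pays to be bent into shape is counted from the free molecules: the 16.6 kcal/mol of electronic energy to distort partner A, the 11.5 kcal/mol of electronic energy to distort partner B and the electronic interaction energy of -10.4 kcal/mol between them add up to the barrier of 17.7 kcal/mol in electronic energy above the separated molecules at B3LYP-D3(BJ)/def2-SVP in the gas phase.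

That leaves the guesses, one at a time. On the energy, the blind forecast of 25.0 kcal/mol for the barrier in electronic energy above the complex of the two partners at B3LYP-D3(BJ)/def2-TZVP//B3LYP-D3(BJ)/def2-SVP in the gas phase came out 0.4 kcal/mol too high, which counts as a hit. On the carbon-carbon contact, the blind forecast of 2.45 Å for C7-C1 at the transition state came out 0.34 Å too long. On the carbon-oxygen contact, the forecast of 1.75 Å for C5-O2 came out 0.36 Å too short. On where the saddle point lies along the way, the blind forecast that the transition state would be central does not hold: this is an early transition state. For steps of this kind the more reliable ωB97M-V/def2-TZVP puts the reaction energy about 7 kcal/mol lower than B3LYP-D3(BJ)/def2-TZVP does, which would make it about -36 kcal/mol for this step.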